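What has to be made and broken in `C=CC[N+:9](=[CH2:6])[O-:8].COC[CH:1]=[CH2:2]>>C=CC[N:9]1[CH2:6][C@@H:1](COC)[CH2:2][O:8]1`, and what barrier does this step have?

Two bonds have to be made, C6-C1 and O8-C2, and none is broken outright: C6-N9 drops to a single bond, and C1-C2 drops to a single bond. As drawn, from left to right, this step is a 1,3-dipolar cycloaddition of a nitrone to an alkene.

Take the left-hand molecule, `C=CC[N+:9](=[CH2:6])[O-:8]`. Its central atom is N9, which carries a formal positive charge and has three neighbours: the methylene carbon C6, joined by a double bond; O8, joined by a single bond and carrying the formal negative charge; and an allyl group. That allyl group has a terminal double bond of its own, which bears no label and stands unchanged on the right of the arrow.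

The right-hand molecule, `[CH2:2]=[CH:1]COC`, is allyl methyl ether. Its double bond joins C1 and C2. C2 is a terminal methylene carbon with two hydrogens, and C1 bears one hydrogen and the methoxymethyl group.

The labels pair the ends: C6 goes to C1, the carbon with the substituent, and O8 goes to the terminal carbon C2. At the saddle point, the reacting atoms C6, C1, C2, O8 and N9 form a ring of five atoms, and its shape is endo.

The product, `C=CC[N:9]1[CH2:6][C@@H:1](COC)[CH2:2][O:8]1`, is a neutral isoxazolidine with a new five-membered ring of N9, C6, C1, C2 and O8. N9 keeps its allyl group and its single link to O8, and C1 is now a stereocentre bearing the methoxymethyl group.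

The geometries come from B3LYP-D3(BJ)/def2-SVP; the barriers, electronic energies in the gas phase, count from the separated molecules. 5.3 kcal/mol at B3LYP-D3(BJ)/def2-SVP, 11.2 kcal/mol at B3LYP-D3(BJ)/def2-TZVP: this step's barrier moves by +5.9 kcal/mol between the two. Eight of ten of the 299 steps of its class computed alike show a move between +4.3 kcal/mol and +6.6 kcal/mol, with a median of +5.5 kcal/mol: this step lies inside that span. A next step of this class computed alike: its barrier at B3LYP-D3(BJ)/def2-SVP plus the class's median, give or take 1.2 kcal/mol, is what to expect at B3LYP-D3(BJ)/def2-TZVP: it held in eight of ten or more of these steps. For this step too the sum came within the allowance: 10.8 kcal/mol, 0.4 kcal/mol from its barrier at B3LYP-D3(BJ)/def2-TZVP; with nothing added the two barriers lie 5.9 kcal/mol apart; this step is itself among the 299 steps counted.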